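Question: which bonds change between the labelled atoms of this step, and what barrier does the calculation give for it? The step is `C=N[N:1](N)/[CH:2]=[CH:5]/C=O>>C=N[N@@+:1]1(N)[C@@H:5](C=O)[CH-:2]1`, and on the drawing N1 carries an amino group and an imine nitrogen that ends in a methylene carbon, while C5 carries a formyl group. This step is classed by the bonds that change in it: a carbon-nitrogen bond forms and a carbon-carbon double bond becomes a single bond; the other members are steps that start from one molecule, taken from a public data set and computed anew, that share this pattern. The class takes in which changing bonds share an atom and leaves out all else in a structure; in size the members go up to 10 non-hydrogen atoms.

The reactant is one neutral open chain with no ring. It runs from the methylene carbon through the imine nitrogen to N1, then through C2 and C5 to the formyl carbon. N1 has three single bonds, to the imine nitrogen, the amino nitrogen and C2. C2 and C5 are joined by a double bond drawn trans, and each of them bears one hydrogen. C2 stands between N1 and C5, so these two ends are linked through one atom. The N1-C5 bond forms, and C2-C5 drops to a single bond. The product holds a new three-membered ring of N1, C2 and C5. N1 now bears a formal positive charge, C2 bears a formal negative charge, and both N1 and C5 are drawn as stereocentres.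

One level throughout, B3LYP-D3(BJ)/def2-SVP, gas phase, geometries and harmonic frequencies included; in this class one molecule passes through the saddle point; each barrier is taken from the minimum at the reactant end of the path. At absolute zero the vibrations still hold energy, the zero-point energy; its change up to the saddle point corrects the electronic barrier. This step's barrier is 89.0 kcal/mol in electronic energy and 86.0 kcal/mol with zero-point energy: a correction of -3.0 kcal/mol. -2.0 kcal/mol is the median correction over 77 of the class's steps, and -2.7 kcal/mol to -1.3 kcal/mol holds four in five of them; the step told here lies under that range. To estimate a further step of this class, take 2.0 kcal/mol off its electronic barrier and expect to be within 0.7 kcal/mol, as for at least four in five counted steps. On this step the rule predicts 87.0 kcal/mol, the calculation finds 86.0 kcal/mol, 1.0 kcal/mol away, outside the margin.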